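`Clc1cccc([C@@H:5]2[CH:7]=[CH:2][CH2:9][N:3]=[N:8]2)c1`

Start with C5: it carries one hydrogen and the meta-chlorophenyl ring, and it is a stereocentre as drawn. Its ring neighbours are N8 on one side and C7 on the other. Across the ring, C9 is a methylene bonded to N3 and C2, with no substituent. So the two carbons attached to nitrogen differ: one carries an aryl group, the other only hydrogens. C7 and C2 each carry one hydrogen and share a double bond, and N3 and N8 share a double bond as well. That makes a six-membered ring with C5, C7, C2, C9, N3 and N8 in it.

The reaction as drawn: `Clc1cccc([C@@H:5]2[CH:7]=[CH:2][CH2:9][N:3]=[N:8]2)c1>>Clc1cccc(/[CH:5]=[CH:7]\[CH:2]=[CH2:9])c1.[N:3]#[N:8]`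

What has to happen, reading left to right? Dinitrogen leaves, so both carbon-nitrogen bonds of the ring have to go: C5-N8 breaks and C9-N3 breaks. That is two bonds broken, and no link forms between atoms that were apart. The four carbons stay in the same sequence, C5, C7, C2, C9, and open out into a diene. C5-C7 rises to a double bond, C2-C9 rises to a double bond, and C7-C2 drops to a single bond. N3-N8 rises to a triple bond.

Three curved arrows in a closed loop cover all of this: the pair of C9-N3 moves into C2-C9, the pair of the C7-C2 double bond moves into C5-C7, and the pair of C5-N8 moves into N3-N8. That is bookkeeping only, and it says nothing on timing.

The meta-chlorophenyl ring stays intact and ends up on C5 of the diene, with the rest of the chain drawn cis to it across C5-C7. The stereocentre is gone in the product.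

How high is the saddle point of this reorganisation?

Each number in a solvent rests on single points at the gas-phase geometries, in electronic energy at B3LYP-D3(BJ)/def2-SVP, and is set against the gas phase; the barrier is counted from the minimum at the reactant end of the path; up to 0.5 kcal/mol counts as about the same. For this fragmentation the calculation gives a barrier of 8.6 kcal/mol in the gas phase. The conductor-like model raises the barrier by 2.2 kcal/mol in acetonitrile and raises it by 1.2 kcal/mol in toluene. SMD raises the barrier by 2.8 kcal/mol in acetonitrile and raises it by 1.5 kcal/mol in toluene. For acetonitrile SMD leaves the barrier 0.6 kcal/mol above the conductor-like model's, the larger of the two gaps between the models. By charge is meant the IAO charge. The labelled atoms are the ring atoms as drawn, C5, C7, C2, C9, N3 and N8: at them C5-N8 and C9-N3 break, C5-C7 and C2-C9 rise to double bonds, C7-C2 drops to a single bond and N3-N8 rises to a triple bond. Signs aside, the labelled atoms bear about as much charge at the transition state as at the reactant end of the path. Of every 100 steps computed alike whose labelled atoms bear about as much charge, signs aside, at the transition state, acetonitrile in the conductor-like model lowers the barrier in 51, leaves it about the same in 33 and raises it in 16: this step is one of the 16 with the higher barrier; in SMD acetonitrile raises this step's barrier.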